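Notes to self, the reaction as drawn: `F[C@@H:4]1[CH2:9][C:2](c2ccccc2)=[N:3]1>>F/[CH:4]=[N:3]/[C:2](c1ccccc1)=[CH2:9]`. Fluorine and one hydrogen sit on C4, the phenyl group sits on C2, and C9 is a bare methylene with two hydrogens, bonded to both of those carbons. N3 carries no group at all. As drawn, from left to right, this step is a four-electron ring opening of a 1-azetine.

The reactant has a ring of four atoms. Going round it: C2, N3, C4, C9. The double bond of the ring is C2-N3, so the phenyl group stands on a doubly bonded ring carbon, and the other three ring bonds are single. C4 is the one stereocentre of the molecule, drawn with a set configuration; its four different neighbours are fluorine, hydrogen, N3 and C9.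

One bond breaks: C9-C4, the ring bond between the fluorine-bearing carbon and the methylene. No new bond appears between atoms that were unconnected. Three other bonds change order. C9-C2 rises to a double bond, N3-C4 rises to a double bond, and C2-N3 drops to a single bond. The carbon-fluorine bond and the bonds inside the phenyl group stay as drawn.

New in the product: the four-membered ring is gone, and an open chain stands in its place. C2 now bears a terminal methylene through its double bond, next to the phenyl group. C4 has lost its stereocentre and bears fluorine and one hydrogen on a carbon-nitrogen double bond, drawn with fluorine and C2 on opposite sides of it.

Both barriers count from the reactant at its lowest located minimum, at B3LYP-D3(BJ)/def2-SVP, with geometries and harmonic frequencies of that level, as an ideal gas at 298.15 K and 1 atm; in this class one molecule passes through the saddle point. A Gibbs free energy of activation adds to the electronic barrier the changes in zero-point energy, thermal enthalpy and, times minus the temperature, entropy. This reaction's barrier: 27.6 kcal/mol in electronic energy, 26.1 kcal/mol in free energy; the correction is -1.5 kcal/mol. In the 329 reactions counted for this class the median correction is -1.6 kcal/mol, four in five from -2.4 kcal/mol to -1.1 kcal/mol; here it lies inside that range. A margin of 0.8 kcal/mol around the electronic barrier less 1.6 kcal/mol took in at least four in five of these reactions: keep it for a further reaction. Here: 26.0 kcal/mol with the median correction, 26.1 kcal/mol by the calculation: 0.1 kcal/mol apart, inside the margin.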